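`CC[C@@H:6](CC(=O)OC)[C:3](=O)[N:8]=[N+:7]=[N-:5]`

C6-N8 has to form, and C6-C3 and N8-N7 have to break, while in the same step C3-N8 rises to a double bond and N7-N5 rises to a triple bond. The reactant is `CC[C@@H](CC(=O)OC)C(=O)N=[N+]=[N-]`, with its reacting atoms labelled `CC[C@@H:6](CC(=O)OC)[C:3](=O)[N:8]=[N+:7]=[N-:5]`, and the whole change is written `CC[C@@H:6](CC(=O)OC)[C:3](=O)[N:8]=[N+:7]=[N-:5]>>CC[C@@H:6](CC(=O)OC)[N:8]=[C:3]=O.[N:7]#[N:5]`. This open-chain molecule carries a methyl ester group at one end and a carbonyl azide group at the other. C6 is its one stereocentre. It bears a hydrogen, an ethyl group, a methylene arm that leads to the ester group, and C3. C3 is a carbonyl carbon, and its other neighbours are its oxygen and N8, the inner nitrogen of the azide chain. That chain runs from N8 through N7 to N5, and it is drawn with a formal positive charge on N7 and a formal negative charge on N5.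

The products are `CC[C@@H](CC(=O)OC)N=C=O` and `[N:7]#[N:5]`. The second of these is molecular nitrogen, built from N7 and N5. The first, labelled `CC[C@@H:6](CC(=O)OC)[N:8]=[C:3]=O`, is an isocyanate, in which C3 stands between N8 and its oxygen, doubly bonded to each. The hydrogen, the ethyl group and the methylene arm all stay on C6, and N8 stands in the position that C3 holds in the reactant, with the same configuration mark drawn at C6 in both structures. The ester group remains one methylene away from C6, drawn identically on both sides of the reaction. Both products are drawn as neutral molecules with no formal charges.

This reaction's class has a card, which rests on 34 reactions of our own computing; each is, as drawn, a Curtius rearrangement, and has a path that joins its two ends; all of them start from an acyl azide in which a secondary carbon shifts (Curtius). A barrier counts from the minimum at the reactant end of the path; all energies are electronic, at ωB97M-V/def2-TZVP//B3LYP-D3(BJ)/def2-SVP in the gas phase. From 25.7 kcal/mol to 29.6 kcal/mol run the middle eight tenths of the card's barriers; the median of all is 26.5 kcal/mol. How far such an estimate carries, the members show: left out in turn and given the median of the others, they are missed by 1.1 kcal/mol on the mean; for 79% of them the estimate lies within two kcal/mol. Left out in its turn, this reaction is given 26.6 kcal/mol. Computed for this reaction itself, the barrier is 26.0 kcal/mol. This barrier lies inside the span in which eight of ten of the card's barriers lie. At 0.6 kcal/mol too high, the estimate's miss is about as large as the card's mean error of 1.1 kcal/mol. At the saddle point, C6-N8: between 2.19 Å and 2.26 Å in eight of ten of the card's reactions, 2.20 Å by the card's estimate, 2.19 Å in the calculation; C6-C3: between 1.60 Å and 1.64 Å in eight of ten of the card's reactions, 1.60 Å by the card's estimate, 1.60 Å in the calculation; N8-N7: between 1.75 Å and 1.81 Å in eight of ten of the card's reactions, 1.79 Å by the card's estimate, 1.79 Å in the calculation. The saddle point is early, judged by how far the bond changes have come.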